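When someone quotes the barrier of this reaction, which number do they mean?

Let us begin with the step as drawn: `CC(=O)/[C:3](C)=[S+:4]/[O-:7].c1coc(C[C:1]#[CH:9])n1>>CC(=O)[C@:3]1(C)[S:4][O:7][CH:9]=[C:1]1Cc1ncco1`. C3 carries a methyl group and an acetyl group, and it is double-bonded to S4. S4 bears a formal positive charge and is joined to O7, which bears a formal negative charge. On the other partner, C1 and C9 are the two alkyne carbons. C1 carries a methylene group linked to an oxazole ring, and C9 carries a hydrogen. C3-C1 forms and O7-C9 forms, so C3, S4, O7, C9 and C1 close into a ring of five atoms. C3-S4 drops to a single bond, and C1-C9 drops from a triple to a double bond.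

The step drawn here, read from left to right, is a 1,3-dipolar cycloaddition of a sulfine (a thiocarbonyl oxide) to an alkyne. This sulfine has two forms, and this step starts from the one with the larger group on carbon across from the oxygen; its barrier and reaction energy count from that form alone.

So how high is the saddle point on the way to that ring? And what happens to its height when the kind of energy changes? We need a convention for the first number: the setting, unless another is named: electronic energy, ωB97M-V/def2-TZVP//B3LYP-D3(BJ)/def2-SVP, the gas phase, with a barrier measured from the separated molecules. On that footing, the step has a barrier of 23.3 kcal/mol in electronic energy above the separated molecules at ωB97M-V/def2-TZVP//B3LYP-D3(BJ)/def2-SVP in the gas phase.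

Now we go through the kinds of energy. With the zero-point term included, the step has a barrier of 24.6 kcal/mol in electronic energy with zero-point energy above the separated molecules at ωB97M-V/def2-TZVP//B3LYP-D3(BJ)/def2-SVP in the gas phase. Next comes a barrier of 23.8 kcal/mol in enthalpy above the separated molecules at ωB97M-V/def2-TZVP//B3LYP-D3(BJ)/def2-SVP in the gas phase.

The next quantity is the one that enters a rate expression: the gap between the saddle point and the starting state at a given temperature and pressure. For this step the calculation places it as a barrier of 39.2 kcal/mol in free energy (harmonic, 1 atm) above the separated molecules at ωB97M-V/def2-TZVP//B3LYP-D3(BJ)/def2-SVP in the gas phase. The treatment of the low modes brings us to a barrier of 39.4 kcal/mol in free energy (low modes after Grimme, 1 atm) above the separated molecules at ωB97M-V/def2-TZVP//B3LYP-D3(BJ)/def2-SVP in the gas phase.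

The standard state is the remaining choice. The harmonic treatment on the molar scale gives a barrier of 37.3 kcal/mol in free energy (harmonic, 1 M) above the separated molecules at ωB97M-V/def2-TZVP//B3LYP-D3(BJ)/def2-SVP in the gas phase. The low-mode treatment on that scale gives a barrier of 37.5 kcal/mol in free energy (low modes after Grimme, 1 M) above the separated molecules at ωB97M-V/def2-TZVP//B3LYP-D3(BJ)/def2-SVP in the gas phase.

Now to where the step leads. The path has a reaction energy of -43.3 kcal/mol in electronic energy between the minima at the two ends of the path at ωB97M-V/def2-TZVP//B3LYP-D3(BJ)/def2-SVP in the gas phase. The geometry level gives a reaction energy of -52.0 kcal/mol in electronic energy between the minima at the two ends of the path at B3LYP-D3(BJ)/def2-SVP in the gas phase.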